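Student: If someone sees only the drawn structures of this rearrangement, how close can they get to the transition state and to the height of the barrier?

Tutor: Let us begin with what the forecaster could see. It had the reactant `CC(C)(O)C(=O)OO` and the product `CC(C)(OO)C(=O)O`, the labelled reaction `C[C:4](C)([OH:5])[C:8](=O)[O:1]O>>C[C:4](C)([O:1]O)[C:8](=O)[OH:5]`, and the list of bonds that change. It saw no energy, no length and no bond order from the calculation. The drawing itself says this. C4 carries two methyl groups and the hydroxyl oxygen O5. Its neighbour C8 is the acyl carbon and carries the peroxide oxygen O1. In the product the two oxygens have traded places. C4-O1 forms and C8-O5 forms. C4-O5 breaks and C8-O1 breaks. The four reacting atoms close a ring of four at the transition state.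

From there the forecaster reasoned that a square of two carbons and two oxygens would give poor orbital overlap, so that the barrier should be high. It thought the substituents would help somewhat. The methyl groups should steady positive character on C4 as the hydroxyl leaves, and the carbonyl should make C8 receptive to the incoming oxygen. The forecaster judged the step to be near thermoneutral, since a hydroxyl and a peroxide would merely swap sites. With neither side strongly preferred, it expected a transition state midway along the path. The forecaster argued that C8 would be the more electrophilic partner, so that the new bond at C4 should be the longer of the two forming bonds.

Now to the optimised saddle point, bond by bond, starting at the tertiary carbon. The new bond there appears as C4-O1 at 2.32 Å at the transition state, against C4-O1 at 1.42 Å at the product end of the path. On this distance, the blind forecast of 2.05 Å for C4-O1 at the transition state came out 0.27 Å too short. Move across the ring to the acyl carbon. The geometry has C8-O5 at 1.48 Å, and in the acid the bond settles as C8-O5 at 1.34 Å at the product end of the path. The blind forecast of 1.90 Å for C8-O5 at the transition state came out 0.42 Å too long.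

The two bonds that break complete the ring. The saddle point holds C4-O5 at 2.16 Å and C8-O1 at 1.46 Å. Their starting values are C4-O5 at 1.41 Å at the reactant end of the path and C8-O1 at 1.34 Å.

Lengths tell where the atoms stand; how far each bond has changed is a separate question. A word on terms: by bond order is meant the Wiberg bond order in the IAO basis, by charge the IAO charge, at B3LYP-D3(BJ)/def2-SVP. At the tertiary carbon, C4-O5 stands at 76% of its change in bond order at the transition state, while C4-O1 stands at 11% of its change in bond order. At the acyl carbon, C8-O5 stands at 68% of its change in bond order, and C8-O1 stands at 28% of its change in bond order. Over the whole ring, the four forming and breaking bonds have made 45% of their change in bond order on average. The calculation also assigns a synchronicity of 0.61 at the transition state. As to where the saddle point lies on the path, the blind forecast that the transition state would be central holds: the saddle point is central.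

What remains is the energy, and it needs a convention: what follows is electronic energy at ωB97M-V/def2-TZVP on geometries from B3LYP-D3(BJ)/def2-SVP in the gas phase wherever nothing else is named, with each barrier counted from the minimum at the reactant end of the path. The two ends of the path are separated by a -3.4 kcal/mol reaction energy in electronic energy between the minima at the two ends of the path at ωB97M-V/def2-TZVP//B3LYP-D3(BJ)/def2-SVP in the gas phase. For the climb, two other functionals were tried on the same geometries. One yields a 67.3 kcal/mol barrier in electronic energy above the minimum at the reactant end of the path at B3LYP-D3(BJ)/def2-SVP in the gas phase. Another yields a 72.0 kcal/mol barrier in electronic energy above the minimum at the reactant end of the path at M06-2X/def2-TZVP//B3LYP-D3(BJ)/def2-SVP in the gas phase. The reference calculation arrives at a 69.5 kcal/mol barrier in electronic energy above the minimum at the reactant end of the path at ωB97M-V/def2-TZVP//B3LYP-D3(BJ)/def2-SVP in the gas phase. Here the blind forecast of 46.0 kcal/mol for the barrier in electronic energy above the minimum at the reactant end of the path at ωB97M-V/def2-TZVP//B3LYP-D3(BJ)/def2-SVP in the gas phase came out 23.5 kcal/mol too low.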